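`Cl/[CH:8]=[CH:3]/[CH:7]=[CH2:5].CN1C(=O)[CH:9]=[CH:1]C1=O`

The bonds of this cycloaddition change within a ring of six atoms at the saddle point: C5, C7, C3 and C8 of the diene `C=C/C=C/Cl`, and C9 and C1 of its partner `CN1C(=O)C=CC1=O`. Written with labels, the reaction is `Cl/[CH:8]=[CH:3]/[CH:7]=[CH2:5].CN1C(=O)[CH:9]=[CH:1]C1=O>>CN1C(=O)[C@H:9]2[CH2:5][CH:7]=[CH:3][C@H:8](Cl)[C@H:1]2C1=O`. The drawn structures tell what has to happen. C5-C9 forms at the methylene end of the diene. C8-C1 forms at the carbon that carries chlorine. C7-C3, the single bond in the middle of the diene, rises to a double bond. C5-C7 drops to a single bond, C3-C8 drops to a single bond, and C9-C1 drops to a single bond. The product `CN1C(=O)[C@H]2[C@H](CC=C[C@@H]2Cl)C1=O` holds a new six-membered carbocycle joined along one edge to the five-membered imide ring, and chlorine now stands on a saturated carbon next to the ring junction. The approach treated in the calculation is the exo one.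

The saddle point and the minima on both sides of it were optimised at B3LYP-D3(BJ)/def2-SVP in the gas phase. Every other level discussed below enters as a single point on those structures. For a review of this case two questions are open. How high is the barrier of this one step at each of the levels applied to it? And by how much does each of the three single-point levels differ from the level that supplied the structures? One convention comes before any value: barriers are counted from the separated molecules; unless something else is named they are given in electronic energy, in the gas phase, at B3LYP-D3(BJ)/def2-SVP.

On the height of the barrier, keeping the structures of the saddle point and of the minima on both sides as B3LYP-D3(BJ)/def2-SVP gave them, the barrier in electronic energy above the separated molecules in the gas phase is 9.2 kcal/mol at B3LYP-D3(BJ)/def2-SVP, 10.7 kcal/mol at PBE0-D3(BJ)/def2-TZVP, 16.3 kcal/mol at ωB97M-V/def2-TZVP and 17.8 kcal/mol at ωB97X-D/def2-TZVP.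

The reaction energies form a separate set. The geometry's own level yields a reaction energy in electronic energy between the separate, relaxed molecules of the two sides at B3LYP-D3(BJ)/def2-SVP in the gas phase that comes to -50.6 kcal/mol. Next in the series stands a reaction energy in electronic energy between the separate, relaxed molecules of the two sides at PBE0-D3(BJ)/def2-TZVP//B3LYP-D3(BJ)/def2-SVP in the gas phase that comes to -52.7 kcal/mol. The third level returns a reaction energy in electronic energy between the separate, relaxed molecules of the two sides at ωB97M-V/def2-TZVP//B3LYP-D3(BJ)/def2-SVP in the gas phase that comes to -51.2 kcal/mol. The fourth has a reaction energy in electronic energy between the separate, relaxed molecules of the two sides at ωB97X-D/def2-TZVP//B3LYP-D3(BJ)/def2-SVP in the gas phase that comes to -49.4 kcal/mol.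

There remain the differences in the barrier against the level of the optimisation, taken in the same sequence. Set against B3LYP-D3(BJ)/def2-SVP, PBE0-D3(BJ)/def2-TZVP//B3LYP-D3(BJ)/def2-SVP raises the barrier, counted from the separated molecules, by 1.5 kcal/mol, both in electronic energy in the gas phase. Set against B3LYP-D3(BJ)/def2-SVP, ωB97M-V/def2-TZVP//B3LYP-D3(BJ)/def2-SVP raises the barrier, counted from the separated molecules, by 7.1 kcal/mol, both in electronic energy in the gas phase. Set against B3LYP-D3(BJ)/def2-SVP, ωB97X-D/def2-TZVP//B3LYP-D3(BJ)/def2-SVP raises the barrier, counted from the separated molecules, by 8.6 kcal/mol, both in electronic energy in the gas phase.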